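I look at what is drawn: `O=C(N1CCCCC1)/[CH:9]=[CH:2]/C1=Cc2ccccc2CC1.C1[CH:3]=[CH:4][CH:6]=[CH:1]1.FC(F)(F)c1cc(NC(=S)NC2CCCCC2)cc(C(F)(F)F)c1>>O=C(N1CCCCC1)[C@H:9]1[C@H:2](C2=Cc3ccccc3CC2)[C@H:3]2C[C@@H:1]1[CH:6]=[CH:4]2.FC(F)(F)c1cc(NC(=S)NC2CCCCC2)cc(C(F)(F)F)c1`.

In kind, the step is a Diels-Alder reaction of an unsaturated carbonyl compound with a thiourea beside it.

I read the labels with care. In the substrate, C9 and C2 are the two alkene carbons. C9 carries the carbonyl group of the amide. C2 carries the other ring system, at one end of its ring double bond. In the cyclopentadiene, C3 and C1 are the two diene ends, and C4 and C6 are the inner carbons. The methylene carbon of the cyclopentadiene bridges C3 and C1 in the product. The thiourea appears on both sides, unchanged as drawn.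

I commit to the bond changes. C2-C3 forms. C9-C1 forms. C9-C2 falls to a single bond, and so do C3-C4 and C6-C1. C4-C6 turns into a double bond.

What would one expect from this alone? The forecaster was given the drawings, the bonds that change, the method and the questions, and no number. The forecaster reasoned that the piperidine amide would be a weak acceptor. It argued that the group on C2 would lose part of its conjugation and would raise the barrier too. The forecaster thought the thiourea would bind the carbonyl oxygen and would offset part of this. It reasoned that the two trifluoromethyl groups would enhance that binding. It expected cyclopentadiene to be a highly reactive diene. The forecaster concluded that these opposing factors would fix its barrier.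

The forecaster reasoned that the carbonyl group would polarise the alkene. It expected C2 to be the more electrophilic end. It thought the binding of the thiourea would strengthen this polarisation. It expected a shorter C2-C3 and a longer C9-C1 in the transition state. It thought the group on C2 would temper that difference.

Now I turn to the numbers. Gas-phase electronic energy is meant, measured from the minimum on the reactant side; in that minimum the molecules form a single complex. OrbMol v2 (a neural network potential) provided both energies and geometries. The potential was trained to match ωB97M-V with def2-TZVPD. A small network trained on similar steps at the potential's target DFT level corrected both geometries and energies.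

The computation gives a 17.6 kcal/mol barrier. The blind guess of 17.0 kcal/mol for the barrier proved 0.6 kcal/mol too low. One conformer and arrangement of the partners was followed, and a lower one may exist.

For the overall step I note a reaction energy of -22.5 kcal/mol, from the first minimum to the last, the products lying together as one complex.

Now the picture at the saddle point. The Wiberg bond orders were computed with GFN2-xTB. The two new bonds show a C2-C3 bond order of 0.32 at the transition state and a C9-C1 bond order of 0.30. The alkene of the substrate shows a C9-C2 bond order of 1.42. The diene ring shows a C3-C4 bond order of 1.45, a C4-C6 bond order of 1.41 and a C6-C1 bond order of 1.47.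

I want lengths now. In the product I find C2-C3 measuring 1.57 Å at the path's product end and C9-C1 measuring 1.58 Å at the product end of the path. Against these I set the saddle point, with C2-C3 at 2.17 Å at the transition state. The guess of 2.13 Å for C2-C3 turned out 0.04 Å too short.

I take the partner bond next: the computed structure shows C9-C1 of length 2.24 Å at the saddle point. The guess of 2.42 Å for C9-C1 ended up 0.18 Å too long. Not drawn is a hydrogen bond at all three points, from a hydrogen on nitrogen of the aryl cyclohexyl thiourea to a carbonyl oxygen. The carbonyl group on the alkene lies away from the diene (exo), and the other approach is not told here.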